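Bonds to make and break in `CC(C)(N)[N:8]=[C:5]=O.C=[CH2:3]>>C=[CH:3][C:5](=O)[NH:8]C(C)(C)N`: C5-C3 and N8-H3 form, C3-H3 breaks, and N8-C5 drops to a single bond. The steps classed with this one are steps that start from two molecules, taken from a public data set and computed anew; they share one pattern of bonds with it: a carbon-carbon bond forms, a hydrogen-nitrogen bond forms, a carbon-hydrogen bond breaks and a carbon-nitrogen double bond becomes a single bond. In the steps of one class the same bonds change and the same ones share an atom; the members have at most 10 non-hydrogen atoms.

The left-hand molecule is an isocyanate: N8 is doubly bonded to C5, and C5 is doubly bonded to an oxygen atom, so C5 carries two double bonds and no hydrogen. N8 has one further neighbour, a saturated carbon that bears two methyl groups and an amino group and has no hydrogen of its own. The partner is ethene: C3 is one of its two carbons, doubly bonded to a methylene end and carrying H3 and one further hydrogen. Ethene has no substituent, and its two carbons are alike as drawn, so the label C3 simply marks the end that reacts. H3 is the atom that changes partners, from C3 to N8. At the saddle point the reacting atoms C3, H3, N8 and C5 form a ring of four atoms. The product is an amide with a vinyl group on its carbonyl carbon: C5 now bears C3, and N8 now bears the former H3.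

Both barriers are electronic energies in the gas phase, counted from the separated molecules, on geometries from B3LYP-D3(BJ)/def2-SVP. Between B3LYP/def2-SVP and B3LYP-D3(BJ)/def2-SVP this step's barrier moves by -4.3 kcal/mol: from 61.7 kcal/mol to 57.4 kcal/mol. Its class, 76 steps computed alike, has a median of -4.4 kcal/mol for that change, with eight of ten from -6.0 kcal/mol to -3.3 kcal/mol: this step lies inside that span. For a next step of this class computed alike, add the class's median to its barrier at B3LYP/def2-SVP and allow 1.6 kcal/mol either way for the barrier at B3LYP-D3(BJ)/def2-SVP: it held in eight of ten or more of these steps. With nothing added this step's barrier at B3LYP/def2-SVP lies 4.3 kcal/mol from the one at B3LYP-D3(BJ)/def2-SVP; the class's median brings it to 57.3 kcal/mol, which is 0.1 kcal/mol off: within the allowance. This step belongs to the 76 steps counted.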